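In `C=C[N:1]=[N+:3]=[N-:8].CC[C:4]#[C:9]C(=O)OC>>C=C[n:1]1[n:3][n:8][c:9](C(=O)OC)[c:4]1CC`, the bonds to make are N1-C4 and N8-C9, and the list of bonds to break is empty as drawn. As drawn, from left to right, this step is a 1,3-dipolar cycloaddition of an azide to an alkyne. The azide is a vinyl azide: a vinyl group stands on N1, and the chain N1, N3, N8 is drawn with double bonds N1-N3 and N3-N8, a formal plus charge on N3 and a formal minus charge on N8. The other molecule is an internal alkyne, with a triple bond C4-C9. C4 carries an ethyl group. C9 carries a methyl ester group, attached through its carbonyl carbon. N1-C4 joins the vinyl-bearing nitrogen to the ethyl-bearing carbon, and N8-C9 joins the terminal nitrogen of the azide to the ester-bearing carbon. The product is a neutral triazole whose ring runs N1, N3, N8, C9, C4 and back to N1. In that ring, C4-C9 is a ring bond, and N3 and N8 carry no formal charge. Every barrier here is an electronic energy at B3LYP-D3(BJ)/def2-SVP; a solvent model enters by single points alone, on the geometries optimised in the gas phase; each barrier stands above the separated molecules. This step's barrier stands at 13.4 kcal/mol in the gas phase and at 14.0 kcal/mol in a conductor-like polarizable continuum model of toluene: the change of medium shifts the barrier by +0.6 kcal/mol. Across the 486 steps counted in this class, the median shift of the barrier is +1.1 kcal/mol; eight of ten lie between +0.6 kcal/mol and +1.7 kcal/mol; this step is one of the counted; it lies at the lower edge of that span. For a further step that belongs to this class, the estimate of the barrier in the conductor-like model of toluene is the value in the gas phase plus 1.1 kcal/mol; the margin that goes with the estimate is 0.6 kcal/mol, the farthest that the span runs from its median; what the margin covers is the shift's spread among the counted steps, not a model's error; more than half of the median shift is margin here (0.6 kcal/mol of 1.1 kcal/mol): the direction carries to a further step, the size much less so. Carried out on this step, the rule gives 13.4 kcal/mol plus 1.1 kcal/mol, that is 14.5 kcal/mol, and the calculation in the conductor-like model of toluene has 14.0 kcal/mol, a distance of 0.5 kcal/mol, inside the margin; without the 1.1 kcal/mol of the rule the gap is 0.6 kcal/mol.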